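The bonds to make and break, by atom label, come straight off `CC(=O)N(C)[c:7]1[n:5][n:2][cH:3][n:10][n:4]1.[CH:8]#[CH:1]>>CC(=O)N(C)[C@:7]12[N:5]=[N:2][C@H:3]([N:10]=[N:4]1)[CH:1]=[CH:8]2`. As drawn, from left to right, this step is a Diels-Alder reaction of an azine with an alkyne.

C7-C8 and C3-C1 are the two new bonds, and none is drawn as breaking. On the left stands a six-membered azine ring, C7, N5, N2, C3, N10, N4, with its four nitrogens in two adjacent pairs, beside acetylene, where C8 and C1 share a triple bond and each carries one hydrogen. C7 bears an amide nitrogen with a methyl and an acetyl group on it; C3 bears one hydrogen. On the right stands one bicyclic molecule with C7 and C3 as bridgeheads, linked by three two-atom bridges: N5-N2, N4-N10 and C8-C1. C8-C1 drops from a triple to a double bond. N5-N2 rises to a double bond, and N4-N10 rises to a double bond. C7-N4, C7-N5, N2-C3 and N10-C3 each drop to a single bond. Each bridgehead has four neighbours: C7 has N4, N5, C8 and the amide nitrogen, and C3 has N2, N10, C1 and its hydrogen.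

The geometries come from B3LYP-D3(BJ)/def2-SVP and stay the same at both levels; electronic energies in the gas phase are used throughout; each reaction energy is taken between the separate, relaxed molecules of the two sides. From B3LYP/def2-SVP to B3LYP-D3(BJ)/def2-SVP this step's reaction energy goes from -28.2 kcal/mol to -35.6 kcal/mol; the shift is -7.4 kcal/mol. In this class, with 182 steps counted, shifts run from -11.0 kcal/mol to -6.9 kcal/mol in eight cases of ten, with a median of -8.8 kcal/mol; this step, one of those counted, lies inside that span. For a further step of this class, take 8.8 kcal/mol off the value at B3LYP/def2-SVP, and the result estimates that step's reaction energy at B3LYP-D3(BJ)/def2-SVP, give or take 2.2 kcal/mol, that span's farthest reach from its median; such a margin covers the move from one level to the other and says nothing of the error left at the second. On this step: -28.2 kcal/mol less 8.8 kcal/mol gives -37.0 kcal/mol, against -35.6 kcal/mol at B3LYP-D3(BJ)/def2-SVP, 1.4 kcal/mol away, inside the margin; without the median shift the two values lie 7.4 kcal/mol apart.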